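In the reaction `CC(C)(C)[C@H]1[C@H]([N+](=O)[O-])[C@@H:5]2[CH:6]=[CH:1][C@H:7]1[N:9]=[N:4]2>>CC(C)(C)[C@H]1[C@H]([N+](=O)[O-])[CH:5]=[CH:6][CH:1]=[CH:7]1.[N:9]#[N:4]`, a nitro group stands on the ring carbon bonded to C5 and a tert-butyl group on the ring carbon bonded to C7, and these two substituted carbons are bonded to each other. As drawn, from left to right, this step is a retro-Diels-Alder loss of dinitrogen from the bicyclic adduct of an azine and an alkene. The reactant `CC(C)(C)[C@H]1[C@H]([N+](=O)[O-])[C@@H:5]2[CH:6]=[CH:1][C@H:7]1[N:9]=[N:4]2` has a bicyclic skeleton whose two bridgehead carbons, C5 and C7, each bear one hydrogen. Three bridges of two atoms join them: N4 and N9, doubly bonded to each other; C6 and C1, likewise doubly bonded; and the saturated pair of substituted carbons. Any two of these bridges make up a six-membered ring with the bridgeheads. C5 carries N4, C6 and the nitro-bearing carbon; C7 carries N9, C1 and the tert-butyl-bearing carbon. Two bonds break, C7-N9 and N4-C5, and the two nitrogens leave as dinitrogen, `[N:9]#[N:4]`, in which N9-N4 rises to a triple bond. In the carbocycle `CC(C)(C)[C@@H]1[CH:7]=[CH:1][CH:6]=[CH:5][C@H]1[N+](=O)[O-]`, C6-C1 drops to a single bond, while C5-C6 and C7-C1 rise to double bonds, so C5, C6, C1 and C7 now make up a conjugated diene within a single six-membered ring. C5 and C7, stereocentres in the reactant, are alkene carbons in the product, each bearing one hydrogen. Gas phase, electronic energies, barriers from the reactant at its lowest located minimum; the geometries come from B3LYP-D3(BJ)/def2-SVP. This step's barrier is 6.5 kcal/mol at B3LYP/def2-SVP and 6.7 kcal/mol at B3LYP-D3(BJ)/def2-SVP: it moves by +0.2 kcal/mol. Of its class 376 steps are computed alike: for them that move has a median of +0.3 kcal/mol, and eight of ten lie between +0.1 kcal/mol and +0.6 kcal/mol: this step lies inside that span. In the median the class hardly moves, by +0.3 kcal/mol: what matters is the allowance; for a next step of this class computed alike, add the class's median to its barrier at B3LYP/def2-SVP and allow 0.3 kcal/mol either way for the barrier at B3LYP-D3(BJ)/def2-SVP: in the class itself that held for eight of ten or more of the steps. Taken as it is, this step's barrier at B3LYP/def2-SVP misses the one at B3LYP-D3(BJ)/def2-SVP by 0.2 kcal/mol; the sum with the median, 6.8 kcal/mol, is 0.1 kcal/mol off, within the allowance. The 376 steps counted include this step.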